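A: `O=C(O)/[N:7]=[CH:9]/O>>[H]/[O+]=[C-:9]/[NH:7]C(=O)O` is the first reaction and `CC(N(C)N)[CH:5](C)[OH:4]>>CC(N(C)N)[C:5](C)=[O:4].[H][H]` is the second reaction.
B: Take the first reaction. What goes in?
A: One molecule, `O=C(O)/[N:7]=[CH:9]/O`. The nitrogen N7 carries a carboxylic acid group on one side and is doubly bonded to the carbon C9 on the other. C9 bears a hydroxyl group and the hydrogen H9. The drawing has no ring and no formal charge.
B: And what changes in it?
A: H9 moves from C9 to N7, the atom next door. C9-H9 breaks and N7-H9 forms. One bond breaks, one bond forms, and no atom leaves the molecule.
B: What does the product look like?
A: It is `[H]/[O+]=[C-:9]/[NH:7]C(=O)O`. N7 now holds three partners: the acid group, the former H9 and C9. C9 is left with two neighbours, N7 and the hydroxyl oxygen. The drawing puts a negative formal charge on C9 and a positive one on that oxygen, with a double bond between them, and the oxygen keeps its hydrogen. The nitrogen-carbon link that was drawn double is now drawn single.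
B: And the acid group?
A: It is the same on both sides of the arrow.
B: How high is the climb to the saddle point, and from where is it counted?
A: Each barrier is counted from the minimum at the reactant end of the path; all stand at ωB97M-V/def2-TZVP on geometries from B3LYP-D3(BJ)/def2-SVP in the gas phase. Zero-point and thermal terms come from the frequencies at B3LYP-D3(BJ)/def2-SVP, at 298.15 K. The barrier of the first reaction, kind by kind, in kcal/mol: 81.9 (electronic energy), 78.1 (with zero-point energy), 78.1 (enthalpy), 78.2 (free energy, harmonic, 1 atm), 78.1 (free energy, low modes after Grimme, 1 M).
B: Now the second reaction. What goes in there?
A: Again one molecule, `CC(N(C)N)[CH:5](C)[OH:4]`. It is a secondary alcohol. C5 bears a methyl group, the hydrogen H5, the oxygen O4 and a neighbouring carbon. O4 carries H4. The neighbouring carbon holds a methyl group of its own and a nitrogen, and this nitrogen bears a methyl group and an amino group.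
B: Which bonds change?
A: C5-H5 breaks and O4-H4 breaks. H4-H5 forms. C5-O4 rises to a double bond. Two bonds break and one bond forms.
B: What shape does the saddle point have?
A: The reacting atoms C5, O4, H4 and H5 form a ring of four atoms at the transition state.
B: What is there at the end that was not there at the start?
A: Two molecules: the ketone `CC(N(C)N)[C:5](C)=[O:4]` and dihydrogen, `[H][H]`. The hydrazine part and the three methyl groups are unchanged. Neither product is drawn with a formal charge.
B: And its barrier, kind by kind?
A: The barrier of the second reaction, kind by kind, in kcal/mol: 86.8 (electronic energy), 81.2 (with zero-point energy), 81.0 (enthalpy), 81.4 (free energy, harmonic, 1 atm), 81.4 (free energy, low modes after Grimme, 1 M).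
B: Set the two side by side, from the drawings alone. Where are they alike?
A: Both start from one open-chain molecule drawn without formal charges. In both, a hydrogen leaves a carbon that bears a hydroxyl group. In both, the bond from that carbon to its oxygen is drawn single at the start and double at the end.
B: And where do they part?
A: In the first reaction the hydrogen goes to a nitrogen of the same molecule, and the hydroxyl hydrogen stays where it is. In the second reaction it pairs with the hydroxyl hydrogen, and the two depart. The first reaction ends with charges drawn on carbon and oxygen. The second reaction ends with a neutral carbonyl group. The groups around the reacting atoms differ too: an acid group on nitrogen here, methyl groups and a hydrazine unit there.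
B: Does any link between carbon, nitrogen or oxygen atoms break in either?
A: The drawings keep every such link in both; some are redrawn in order.
B: How does that read in molecule counts?
A: By that count, the second reaction turns one molecule into two, the first reaction one into one; in both a hydrogen is among the atoms whose bonds form or break.
B: What does zero-point energy do to each barrier?
A: In the calculation, adding zero-point energy moves the second reaction's barrier by -5.6 kcal/mol and the first reaction's by -3.8 kcal/mol: the second reaction's step is the lower by 1.8 kcal/mol.
B: And the step from enthalpy to free energy?
A: From enthalpy to free energy (harmonic, 1 atm) the first reaction's barrier shifts by +0.1 kcal/mol and the second's by +0.4 kcal/mol: the two steps are about the same.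
B: Where do the two zero-point steps stand among other computed reactions of their kinds?
A: The first reaction's zero-point step, -3.8 kcal/mol, lies between the first and the last tenth of the 5,363 computed reactions in which one molecule stays one: median -2.2 kcal/mol, first and last tenth -3.9 kcal/mol and -0.9 kcal/mol. Among the 1,588 computed reactions in which one molecule ends as more the zero-point step has a median of -4.2 kcal/mol and its first and last tenth at -6.1 kcal/mol and -2.3 kcal/mol: the second reaction's, -5.6 kcal/mol, lies between these two tenths.
B: The last kind of energy moves the standard state. What does that do here?
A: A move of the standard state from 1 atm to 1 M changes neither free-energy barrier: one species goes in and one saddle point comes out in each reaction.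
B: How do the two barriers stand to each other at the two ends of the ladder?
A: In electronic energy the second reaction's barrier is the higher by 4.9 kcal/mol, in free energy (low modes after Grimme, 1 M) by 3.3 kcal/mol: the gap has shrunk by 1.6 kcal/mol.
B: How common is this among such pairs?
A: As in 73 of 100 pairs of this kind, the reaction whose molecule ends as more has the lower zero-point step.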